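`c1cc[n:3]cc1.C[C:7]1(C(F)(F)F)[O:6][O:2]1`

A methyl group and a trifluoromethyl group sit on C7, next to the ring oxygens O6 and O2, and two ring carbons flank N3 in `c1cc[n:3]cc1.C[C:7]1(C(F)(F)F)[O:6][O:2]1>>c1cc[n+:3]([O-:6])cc1.C[C:7](C(F)(F)F)=[O:2]`.

The step drawn here, read from left to right, is an oxidation of a pyridine at nitrogen to its N-oxide by a dioxirane.

What are the two molecules on the left? `c1cc[n:3]cc1` is pyridine, a six-membered ring of five carbons and N3, and each carbon beside N3 carries one hydrogen. `C[C:7]1(C(F)(F)F)[O:6][O:2]1` is the dioxirane, a three-membered ring of C7, O6 and O2, with O6 and O2 bonded to each other as well as to C7.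

What are the two molecules on the right? `[O-:6][n+:3]1ccccc1` is pyridine N-oxide, in which N3 carries a formal positive charge and O6 a formal negative charge. `C[C:7](=[O:2])C(F)(F)F` is a ketone, with O2 as its carbonyl oxygen and C7 as its carbonyl carbon.

Which bonds are new, and which are gone? N3-O6 forms. O6-O2 breaks, O6-C7 breaks, and the three-membered ring is gone. O2-C7 rises to a double bond.

Where does each reacting atom end up? O6 passes from C7 and O2 to N3, which is then its only bonded neighbour. N3 has O6 as its third neighbour, beside its two ring carbons. C7 ends with three neighbours: O2, the methyl carbon and the trifluoromethyl carbon.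

Electronic energies in the gas phase are used throughout; one set of geometries, optimised at B3LYP-D3(BJ)/def2-SVP, serves both levels; reaction energies are differences between the separate, relaxed molecules of the two sides.

At B3LYP/def2-SVP this step's reaction energy is -34.1 kcal/mol; at B3LYP-D3(BJ)/def2-SVP it is -34.4 kcal/mol; the shift is -0.3 kcal/mol.

Among the 36 steps counted for this class, the shift has its median at -0.7 kcal/mol; -1.3 kcal/mol to -0.3 kcal/mol holds eight of ten; among those counted, this step lies at the upper end of that span.

As to a further step of the class, its reaction energy at B3LYP/def2-SVP less 0.7 kcal/mol stands for the one at B3LYP-D3(BJ)/def2-SVP, allowing 0.6 kcal/mol (how far that span reaches from its median); such a margin covers the move from one level to the other and says nothing of the error left at the second; the margin, 0.6 kcal/mol, is more than half of the median's 0.7 kcal/mol: the rule tells which way the reaction energy shifts rather than by how much.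

Applied to this step, the rule turns -34.1 kcal/mol into -34.8 kcal/mol (less 0.7 kcal/mol); at B3LYP-D3(BJ)/def2-SVP the calculation gives -34.4 kcal/mol; the difference, 0.4 kcal/mol, is inside the margin; if the 0.7 kcal/mol is left out, the gap comes to 0.3 kcal/mol, which is less: this step fares better without the rule.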